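Look at the drawing before anything else. The reactant is `C[C@H]1O[C@H]2C[C@]21C`, with labels `C[C@@H]1[C@]2(C)[CH2:3][C@@H:7]2[O:6]1`. C7 carries the hydrogen H7 and is bonded to the ring oxygen O6. C3 is a methylene carbon, joined to C7 and to a quaternary carbon that bears a methyl group. These three carbons make up a three-membered ring, and that ring shares an edge with a four-membered ring containing O6. The remaining carbon of the four-membered ring holds its own methyl group.

What has to happen? Compare with the product, `C[C@@H]1C(C)([CH3:3])[C-:7]=[O+:6]1`. C7-C3 breaks, C7-H7 breaks, and C3-H7 forms. The methylene carbon thereby becomes a second methyl group on the quaternary carbon, and C7 is left with only two neighbours, drawn with a negative formal charge next to a positively charged O6. The reacting atoms C3, H7 and C7 form a ring of three atoms at the transition state.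

What would you guess from the structures alone? A forecaster who saw no number tried this. The forecaster reasoned that the step is the reverse of a carbene inserting into a carbon-hydrogen bond, and that it should therefore cost energy. It expected two things to soften that cost: the opening of the small ring and the support that the oxygen lone pair would give to C7. The forecaster assumed that the reverse insertion would be easy, so that the barrier should sit only somewhat above the energy of the product. On the sequence, the forecaster argued that insertions should run with hydrogen transfer in front and carbon-carbon closure at the end. Run backward, C7-C3 would then change before C3-H7. The forecaster concluded that the transition state should be late, since the step was thought to cost energy. It also expected the separation of cleavage and hydrogen shift to give a path in two stages.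

Now walk along the path. Two conventions come before any number. For the energies, barriers are counted from the minimum at the reactant end of the path; unless something else is named they are given in electronic energy, in the gas phase, at B3LYP-D3(BJ)/def2-SVP. For the bonds, by bond order is meant the Wiberg bond order in the IAO basis, by charge the IAO charge.

Where is the top, and where do the three atoms stand there? Keep your eye on H7 between its two carbons: at 41% of the stretch of the path in which the bonds change the electronic energy at B3LYP-D3(BJ)/def2-SVP in the gas phase is 55.2 kcal/mol above the minimum at the reactant end of the path, with C3-H7 at 1.37 Å (bond order 0.40), C7-H7 at 1.31 Å (0.53), C7-C3 at 1.93 Å (0.52). For the climb along this path the calculation gives a barrier of 55.2 kcal/mol in electronic energy above the minimum at the reactant end of the path at B3LYP-D3(BJ)/def2-SVP in the gas phase. A second level on the same geometry gives a barrier of 54.3 kcal/mol in electronic energy above the minimum at the reactant end of the path at ωB97M-V/def2-TZVP//B3LYP-D3(BJ)/def2-SVP in the gas phase. On the height, the blind forecast of 50.0 kcal/mol for the barrier in electronic energy above the minimum at the reactant end of the path at B3LYP-D3(BJ)/def2-SVP in the gas phase came out 5.2 kcal/mol too low.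

How does the position of that top compare with the guess? On this point, the blind forecast that the transition state would be late does not hold: judged by how far the bond changes have come, the transition state is central.

Do the three bonds take turns? On the sequence, the forecast that C7-C3 would change before C3-H7 along the path has the bond orders at the top leaning in its favour: they put C7-C3 ahead, though the lead is not wide enough on every measure for a firm call. As for the shape of the path, the forecast that the path would run in two stages does not hold: along the path the bonds change in one stage.

Now go to the product end of the stretch. Look at whether H7 has settled on C3, and at how wide the gap between C7 and C3 has become: at 99% of the stretch of the path in which the bonds change the electronic energy at B3LYP-D3(BJ)/def2-SVP in the gas phase is 37.0 kcal/mol above the minimum at the reactant end of the path, with C3-H7 at 1.11 Å (bond order 0.92), C7-H7 at 2.11 Å (0.04), C7-C3 at 2.26 Å (0.09).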